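How much does the barrier of this step depend on the level of theory?

Let us begin with the drawing, and take our time over it: `O=[C:9]1[CH:8]=[C:7](C(F)(F)F)[C@H:5]1C(F)F>>O=[C:9]=[CH:8]/[C:7](C(F)(F)F)=[CH:5]/C(F)F`. On the left stands a four-membered ring. C9 carries the carbonyl oxygen and is joined to C8 and C5. C8 carries a hydrogen and is double-bonded to C7. C7 carries the trifluoromethyl group. C5 carries a hydrogen and the difluoromethyl group, and it closes the ring by its bond to C9.

Now compare the right side, atom by atom. One bond breaks: C9-C5. C9-C8 rises to a double bond, and C7-C5 rises to a double bond. C8-C7 drops to a single bond. The oxygen stays on C9, and each group stays on its carbon. As drawn, from left to right, this step is an electrocyclic ring opening of a cyclobutenone to a vinylketene.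

Your question concerns one saddle point, and its geometries come first. The saddle point and the minima on both sides were optimised at B3LYP-D3(BJ)/def2-SVP, and B3LYP/def2-SVP and B3LYP/6-31G(d) are single points on those geometries. That leaves three things to ask. How high is the barrier at the level of the geometry? What do the two single-point levels give? And how far does each stand from the geometry's own level?

We need a convention for the energies: barriers are counted from the reactant at its lowest located minimum; unless something else is named they are given in electronic energy, in the gas phase, at B3LYP-D3(BJ)/def2-SVP. The step faces a 26.1 kcal/mol barrier in electronic energy above the reactant at its lowest located minimum at B3LYP-D3(BJ)/def2-SVP in the gas phase. The first single-point level gives a 26.4 kcal/mol barrier in electronic energy above the reactant at its lowest located minimum at B3LYP/def2-SVP//B3LYP-D3(BJ)/def2-SVP in the gas phase. The second, with its other basis set, gives a 26.5 kcal/mol barrier in electronic energy above the reactant at its lowest located minimum at B3LYP/6-31G(d)//B3LYP-D3(BJ)/def2-SVP in the gas phase.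

What about the two ends of the step, the ring on the left and the open chain on the right? At the geometry's own level, the step has a reaction energy in electronic energy between the separate, relaxed molecules of the two sides at B3LYP-D3(BJ)/def2-SVP in the gas phase that comes to -2.6 kcal/mol. The first single-point level yields a reaction energy in electronic energy between the separate, relaxed molecules of the two sides at B3LYP/def2-SVP//B3LYP-D3(BJ)/def2-SVP in the gas phase that comes to -2.5 kcal/mol. The second yields a reaction energy in electronic energy between the separate, relaxed molecules of the two sides at B3LYP/6-31G(d)//B3LYP-D3(BJ)/def2-SVP in the gas phase that comes to -1.9 kcal/mol.

Now back to the barrier and your question. What does the dispersion term do to it? At B3LYP-D3(BJ)/def2-SVP, in electronic energy, the D3(BJ) dispersion term moves the barrier, counted from the reactant at its lowest located minimum, by 0.2 kcal/mol, which counts as about the same. And what does the other basis set, in a level without that term, do to it? In electronic energy in the gas phase, the change from B3LYP-D3(BJ)/def2-SVP to B3LYP/6-31G(d)//B3LYP-D3(BJ)/def2-SVP moves the barrier, counted from the reactant at its lowest located minimum, by 0.4 kcal/mol, which counts as about the same.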